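What changes at the reacting atoms of this step, and how high is its barrier?

Start with the drawing, `[BH3-:6][NH3+:8].C/[N:1]=[CH:9]/C1CC1>>[BH2:6][NH2:8].C[NH:1][CH2:9]C1CC1`, where a methyl group sits on N1 and a cyclopropyl group on C9. The step drawn here, read from left to right, is a transfer of two hydrogens from an amine borane to an imine.

The amine borane carries three hydrogens on B6 and three on N8, with a formal minus charge on B6 and a formal plus charge on N8. In the imine, C9 also bears one hydrogen. B6-H6 breaks and H6-C9 forms. H8-N8 breaks and H8-N1 forms. C9-N1 drops to a single bond. In the amine on the right, N1 bears the methyl group, the former H8 and C9, and C9 carries two hydrogens. The other product has two hydrogens on B6 and two on N8, with no formal charge on either atom.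

Every structure stays as optimised in the gas phase; a solvent model changes the energy alone; barriers are heights above the separated molecules; all barriers rest on electronic energies from B3LYP-D3(BJ)/def2-SVP. For this step the calculation gives a barrier of 6.5 kcal/mol in the gas phase and of 16.0 kcal/mol in a conductor-like polarizable continuum model of acetonitrile, a shift of +9.5 kcal/mol with the change of medium. Across the 117 steps counted in this class, the same change of medium shifts the barrier by +9.4 kcal/mol in the median, and by +6.9 kcal/mol to +11.1 kcal/mol in eight of ten; this step belongs to those counted and lies within that span. As for a further step of this class, add 9.4 kcal/mol to its barrier in the gas phase to estimate the one in the conductor-like model of acetonitrile; that estimate has a margin of 2.5 kcal/mol, the farthest that the span runs from its median; the margin is on the shift alone, not on how true the continuum model is. Worked through for this step, 6.5 kcal/mol plus 9.4 kcal/mol equals 15.9 kcal/mol; the calculation in the conductor-like model of acetonitrile gives 16.0 kcal/mol; the two lie 0.1 kcal/mol apart, inside the margin; the barrier in the gas phase, left as it is, lies 9.5 kcal/mol from the value computed in the conductor-like model of acetonitrile. With the geometries unchanged, a better level, ωB97M-V/def2-TZVP, gives this step a gas-phase barrier of 13.6 kcal/mol.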